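Which bonds have to be made and which broken in `COCN=[C:7]=[N:3]C.[O:1]=[CH:2][OH:6]>>COC/N=[C:7](/[NH:3]C)[O:1][CH:2]=[O:6]`, and what does each side hold?

N3-H6 and C7-O1 have to be made, and O6-H6 has to be broken. As drawn, from left to right, this step is an addition of a carboxylic acid to a carbodiimide over a ring of six, giving the O-acylisourea.

The left side holds two molecules. One is the carbodiimide, whose central carbon is C7, with a double bond to N3 and a double bond to a second nitrogen. N3 carries a methyl group. The second nitrogen carries a methoxymethyl group, joined through its methylene carbon. The other molecule is formic acid: C2 carries one hydrogen, a double bond to O1 and a single bond to O6, and O6 carries H6.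

The right side holds one molecule, the product. Its C7 has three neighbours: O1, N3 and the second nitrogen. N3-C7 drops to a single bond, and the neighbours of N3 are C7, the former H6 and the methyl carbon. O1-C2 drops to a single bond, and O1 is the bridging oxygen between C7 and C2. C2-O6 rises to a double bond, and O6 is a carbonyl oxygen with no hydrogen on it.

A reaction energy is the difference between the separate, relaxed molecules of the two sides; all energies are electronic energies in the gas phase; both levels are run on one set of geometries, from B3LYP-D3(BJ)/def2-SVP. For this step the calculation gives a reaction energy of -20.0 kcal/mol at B3LYP-D3(BJ)/def2-SVP and of -13.6 kcal/mol at B3LYP-D3(BJ)/def2-TZVP: a shift of +6.4 kcal/mol. Over 71 counted steps of this class, the same change of level shifts the reaction energy by +6.5 kcal/mol in the median, by +6.1 kcal/mol to +7.3 kcal/mol in eight of ten; this step, not one of those counted, lies inside that span. Given a further step of the class, the reaction energy at B3LYP-D3(BJ)/def2-TZVP is estimated as the one at B3LYP-D3(BJ)/def2-SVP plus 6.5 kcal/mol, give or take 0.8 kcal/mol, as far as that span reaches from the median; what the margin covers is the shift's spread among the counted steps, not the error of either level. For this step the rule yields -20.0 kcal/mol plus 6.5 kcal/mol, that is -13.5 kcal/mol; the value computed at B3LYP-D3(BJ)/def2-TZVP is -13.6 kcal/mol, a gap of 0.1 kcal/mol, inside the margin; without the median shift the two values lie 6.4 kcal/mol apart.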